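Three bonds are at stake in `CCC[CH2:5][CH2:2][N+:1](C)(C)[O-:6]>>CCC[CH:5]=[CH2:2].C[N:1](C)[OH:6]`: H5-O6 has to be made, while H5-C5 and C2-N1 have to be broken.

As drawn, from left to right, this step is a Cope elimination.

What is the molecule on the left? `CCC[CH2:5][CH2:2][N+:1](C)(C)[O-:6]` is an amine oxide. N1 bears a formal positive charge and the O6 bound to it a formal negative charge. N1 also carries two methyl groups and a pentyl chain, attached through C2. In that chain C2 is a methylene carbon, and C5, bonded to it, holds H5, one other hydrogen and a propyl group.

What stands on the right? Two neutral molecules. `[CH2:2]=[CH:5]CCC` is an alkene of five carbons, in which C5-C2 rises to a double bond, with C2 as its methylene end. `C[N:1](C)[OH:6]` is dimethylhydroxylamine, in which H5, having passed from C5, sits on O6.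

Each reaction energy is taken between the separate, relaxed molecules of the two sides; the comparison is of electronic energies in the gas phase; both levels are run on one set of geometries, from B3LYP-D3(BJ)/def2-SVP.

This step's reaction energy reads -0.6 kcal/mol at B3LYP/def2-SVP and 6.5 kcal/mol at B3LYP-D3(BJ)/def2-SVP, a shift of +7.1 kcal/mol; the two levels give the reaction energy opposite signs.

For this class (61 counted steps), shifts run from +6.5 kcal/mol to +10.3 kcal/mol in eight cases of ten, with a median of +8.2 kcal/mol; this step is among those counted and lies inside that span.

As to a further step of the class, the class's rule gives its reaction energy at B3LYP-D3(BJ)/def2-SVP as the one at B3LYP/def2-SVP plus 8.2 kcal/mol, with a margin of 2.1 kcal/mol (how far the span above reaches from its median); that margin is on the change of level alone.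

Worked on this step, -0.6 kcal/mol plus 8.2 kcal/mol makes 7.6 kcal/mol, against 6.5 kcal/mol at B3LYP-D3(BJ)/def2-SVP, a gap of 1.1 kcal/mol, inside the margin.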